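`C[C:9]#[N+:5][CH-:2][C:8](OC(F)(F)F)=[CH2:6]`

A methyl group sits on C9 and a trifluoromethoxy group sits on C8 in the step `C[C:9]#[N+:5][CH-:2][C:8](OC(F)(F)F)=[CH2:6]>>C[C:9]1=[N:5][CH:2]=[C:8](OC(F)(F)F)[CH2:6]1`. On the left, C9 is joined to N5 by a triple bond, and N5 carries the formal positive charge. Its neighbour C2 bears one hydrogen atom and the formal negative charge. C2 is bonded to C8, whose double bond runs to the methylene end C6. The drawing shows one new bond: C9-C6 forms. C2-C8 rises to a double bond, and C8-C6 drops to a single bond. C9-N5 is drawn triple on the left and double on the right. In the product, C6 stands between C8 and C9, and N5 stands between C9 and C2. The product is a five-membered ring with one nitrogen atom in it.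

The step drawn here, read from left to right, is a 1,5-electrocyclisation of a C-vinyl nitrile ylide.

How high is the barrier of this step? How does that figure move from one kind of energy to the next? Where does the path end?

The level is ωB97M-V/def2-TZVP//B3LYP-D3(BJ)/def2-SVP in the gas phase and the energies are given in electronic energy, unless something else is named; a barrier is counted from the reactant at its lowest located minimum. The bare electronic energy comes first, and here the saddle point presents a barrier of 11.0 kcal/mol in electronic energy above the reactant at its lowest located minimum at ωB97M-V/def2-TZVP//B3LYP-D3(BJ)/def2-SVP in the gas phase. Zero-point energy is the next term to include, and with it the step has a barrier of 10.9 kcal/mol in electronic energy with zero-point energy above the reactant at its lowest located minimum at ωB97M-V/def2-TZVP//B3LYP-D3(BJ)/def2-SVP in the gas phase. Going from electronic energy to electronic energy with zero-point energy at B3LYP-D3(BJ)/def2-SVP in the gas phase moves the barrier, counted from the reactant at its lowest located minimum, by 0.1 kcal/mol, which counts as about the same. Enthalpy is the next kind of energy, and the step shows a barrier of 10.1 kcal/mol in enthalpy above the reactant at its lowest located minimum at ωB97M-V/def2-TZVP//B3LYP-D3(BJ)/def2-SVP in the gas phase. Going from electronic energy to enthalpy at B3LYP-D3(BJ)/def2-SVP in the gas phase moves the barrier, counted from the reactant at its lowest located minimum, by 0.9 kcal/mol, which counts as about the same. Free energy comes next, and the harmonic treatment yields a barrier of 13.7 kcal/mol in free energy (harmonic, 1 atm) above the reactant at its lowest located minimum at ωB97M-V/def2-TZVP//B3LYP-D3(BJ)/def2-SVP in the gas phase. Going from electronic energy to free energy (harmonic, 1 atm) at B3LYP-D3(BJ)/def2-SVP in the gas phase raises the barrier, counted from the reactant at its lowest located minimum, by 2.7 kcal/mol.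

The treatment of low modes after Grimme places the entropy of each vibration between that of a harmonic oscillator and that of a free rotor, closer to the rotor the softer the vibration, and it leaves zero-point energy and enthalpy harmonic. With the low modes handled this way, the saddle point presents a barrier of 12.3 kcal/mol in free energy (low modes after Grimme, 1 atm) above the reactant at its lowest located minimum at ωB97M-V/def2-TZVP//B3LYP-D3(BJ)/def2-SVP in the gas phase. Going from electronic energy to free energy (low modes after Grimme, 1 atm) at B3LYP-D3(BJ)/def2-SVP in the gas phase raises the barrier, counted from the reactant at its lowest located minimum, by 1.3 kcal/mol.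

The standard state is the last setting to change. The harmonic treatment then yields a barrier of 13.7 kcal/mol in free energy (harmonic, 1 M) above the reactant at its lowest located minimum at ωB97M-V/def2-TZVP//B3LYP-D3(BJ)/def2-SVP in the gas phase. The treatment after Grimme yields a barrier of 12.3 kcal/mol in free energy (low modes after Grimme, 1 M) above the reactant at its lowest located minimum at ωB97M-V/def2-TZVP//B3LYP-D3(BJ)/def2-SVP in the gas phase.

The path ends at the ring. The step shows a reaction energy in electronic energy between the minima at the two ends of the path at B3LYP-D3(BJ)/def2-SVP in the gas phase that comes to -39.7 kcal/mol. The step has a reaction energy in electronic energy between the minima at the two ends of the path at ωB97M-V/def2-TZVP//B3LYP-D3(BJ)/def2-SVP in the gas phase that comes to -48.6 kcal/mol.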